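The bonds to be made and broken can be read from the labelled reaction, `O=[C:2]=[CH:4]F.O=[C:3]=[CH:8]C(F)(F)F>>O=[C:2]1[C@@H:4](F)[C:3](=O)[C@@H:8]1C(F)(F)F`. As drawn, from left to right, this step is a [2+2] cycloaddition of two ketenes to a cyclobutane-1,3-dione. The new bonds on the product side are C4-C3 and C2-C8, and each joins the central carbon of one ketene to the substituted carbon of the other. No bond of the reactants is gone outright in the drawing: C4-C2 drops to a single bond, and C8-C3 drops to a single bond. One reactant, `O=[C:2]=[CH:4]F`, is fluoroketene: its central carbon C2 is double-bonded to oxygen and to C4, and C4 bears one fluorine and one hydrogen. The other, `O=[C:3]=[CH:8]C(F)(F)F`, is trifluoromethylketene: its central carbon C3 is double-bonded to oxygen and to C8, and C8 bears one hydrogen and the trifluoromethyl group. The product, `O=[C:3]1[C@H:4](F)[C:2](=O)[C@H:8]1C(F)(F)F`, is a single molecule built on a four-membered ring of carbon atoms, running C2, C4, C3, C8 and back to C2. C2 and C3 are its two carbonyl carbons, and no bond joins them to each other. C4 and C8 are both drawn as stereocentres with a defined configuration. The two levels differ in how the energy is computed, not in the structures: the geometries are those of B3LYP-D3(BJ)/def2-SVP; reaction energies are differences between the separate, relaxed molecules of the two sides; all energies are electronic energies in the gas phase. This step's reaction energy reads -28.8 kcal/mol at B3LYP/def2-SVP and -33.6 kcal/mol at B3LYP-D3(BJ)/def2-SVP: a shift of -4.8 kcal/mol. In this class, with 52 steps counted, the shift has its median at -7.3 kcal/mol; -7.9 kcal/mol to -5.2 kcal/mol holds eight of ten; this step is not among those counted; it lies over that span. For a further step in this class, the class's rule gives that step's reaction energy at B3LYP-D3(BJ)/def2-SVP as the one at B3LYP/def2-SVP less 7.3 kcal/mol, usually to within 2.1 kcal/mol, as far as that span reaches from the median; that margin is on the change of level alone. This step by the rule: -28.8 kcal/mol less 7.3 kcal/mol comes to -36.1 kcal/mol; the calculation at B3LYP-D3(BJ)/def2-SVP has -33.6 kcal/mol, a gap of 2.5 kcal/mol, outside the margin.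

How often such an estimate holds was counted on some computed cases of the class; for further cases it may hold less often.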